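Whoever meets this chain with no computer at hand would look at once for a diene and for an alkene that a tether might bring within reach. Let us put the step on the board: `CN(C)/[C:2](=[CH:7]\COC[CH:6]=[CH2:8])[CH:9]=[CH2:1]>>CN(C)[C:2]1=[CH:9][CH2:1][CH2:8][C@H:6]2COC[C@@H:7]21`. The step drawn here, read from left to right, is an intramolecular Diels-Alder reaction.

We take our time reading the drawing. Four carbons run in a line from C1 through C9 and C2 to C7, with double bonds at C9-C1 and C7-C2, and C2 carries a dimethylamino group. From C7 a tether of three atoms, a methylene, an ether oxygen and a second methylene, leads to C6, which is doubly bonded to the terminal carbon C8. Two bonds form, C7-C6 and C1-C8. C2-C9 rises to a double bond, while C7-C2, C9-C1 and C6-C8 each drop to a single bond. The product carries a six-membered carbocycle fused to a five-membered ring that holds the oxygen.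

Now the forecaster's reasoning, as it stood before any calculation. The forecaster judged the diene to be strongly electron-rich, with the nitrogen lone pair pushed through C2 onto C7. It reasoned that C7 would be the most nucleophilic carbon of the diene. The forecaster reasoned that the tether would hold C7 close to C6 and that this pairing would also be the electronically favoured one. The forecaster expected C7-C6 to be short at the saddle point and C1-C8 to stay long. The forecaster thought the short tether would cost some energy that the trans approach could not fully recover. The forecaster assumed a barrier like that of an unassisted intramolecular cycloaddition with one mildly activated partner, with the cost of organising the chain included. Bond making should be partial at one end and slight at the other, and the forecaster concluded that the transition state would be central.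

Now we turn to the calculation, which carries the step through a saddle point with a single imaginary frequency of 444i cm-1. Along the path the bonds change in one stage. The shape at this saddle point is trans, with the two rings meeting at a reacting carbon-carbon bond. We can ask how the motion of the imaginary mode divides between the two new bonds. C7-C6 makes up 42% of the stretching of the two forming bonds in the imaginary mode, and C1-C8 makes up 58% of the stretching of the two forming bonds in the imaginary mode.

We go to the lengths next. The optimised saddle point has C7-C6 at 2.21 Å at the transition state, and the same bond reaches C7-C6 at 1.53 Å at the product end of the path. The blind forecast of 2.15 Å for C7-C6 at the transition state came out 0.06 Å too short, which counts as a hit. At the other end of the diene we read C1-C8 at 2.34 Å, and that bond reaches C1-C8 at 1.54 Å at the product end of the path. The blind forecast of 2.60 Å for C1-C8 at the transition state came out 0.26 Å too long.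

Lengths give us one view, and bond orders give us another. Bond orders are Wiberg bond orders in the IAO basis and charges are IAO charges, at B3LYP-D3(BJ)/def2-SVP. Along the diene backbone we find a bond order of 1.29 for C2-C9 at the transition state, a bond order of 1.41 for C7-C2 and a bond order of 1.56 for C9-C1. The alkene end shows a bond order of 1.54 for C6-C8. For the new bonds, the bond order of C7-C6 at the transition state, 0.33, and that of C1-C8, 0.33, are about the same. How far have they come? C7-C6 has covered 34% of the way to its product bond order at the transition state, and C1-C8 has covered 32% of the way to its product bond order. Bond making is thus more even than the forecaster's guess of partial at one end and slight at the other. The two forming bonds have made 33% of their change in bond order on average. That brings us to the look of the saddle point as a whole. The blind forecast that the transition state would be central does not hold: this is an early transition state.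

Energies are the last thing we write on the board. Here the level is B3LYP-D3(BJ)/def2-TZVP//B3LYP-D3(BJ)/def2-SVP in the gas phase, energies are told in free energy (low modes after Grimme, 1 M) and a barrier is measured from the reactant at its lowest located minimum, save where something else is named. The balance of the whole step is a -26.8 kcal/mol reaction energy in free energy (low modes after Grimme, 1 M) between the reactant and the product, each at its lowest located minimum at B3LYP-D3(BJ)/def2-TZVP//B3LYP-D3(BJ)/def2-SVP in the gas phase. For the climb itself, the calculation reports a barrier that comes to 23.1 kcal/mol in free energy (low modes after Grimme, 1 M) above the reactant at its lowest located minimum at B3LYP-D3(BJ)/def2-TZVP//B3LYP-D3(BJ)/def2-SVP in the gas phase. The blind forecast of 26.0 kcal/mol for the barrier in free energy (low modes after Grimme, 1 M) above the reactant at its lowest located minimum at B3LYP-D3(BJ)/def2-TZVP//B3LYP-D3(BJ)/def2-SVP in the gas phase came out 2.9 kcal/mol too high. For steps of this kind the more reliable ωB97M-V/def2-TZVP puts the reaction energy about 10 kcal/mol lower than B3LYP-D3(BJ)/def2-TZVP does, which would make it about -37 kcal/mol in free energy for this step.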